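The bonds that have to be made, and those that only change order, can be read by their atom labels from the reaction as drawn: `O=c1o[cH:3][cH:4][cH:5][cH:2]1.COC(=O)[C:7](OC(C)=O)=[CH2:9]>>COC(=O)[C@@:7]1(OC(C)=O)[C@H:2]2C(=O)O[C@H:3]([CH:4]=[CH:5]2)[CH2:9]1`. The step drawn here, read from left to right, is a Diels-Alder reaction of a 2-pyrone with an alkene.

Two carbon-carbon bonds form: C2-C7 and C3-C9. The pyrone `O=c1[cH:2][cH:5][cH:4][cH:3]o1` is a six-membered ring of five carbons and one oxygen. The unlabelled carbonyl carbon stands between C2 and the ring oxygen, and the ring oxygen is bonded to C3. Drawn with alternating bonds, the ring has C2-C5 and C4-C3 as its two double bonds, linked through the single bond C5-C4. Each of these four labelled carbons carries one hydrogen. The alkene `[CH2:9]=[C:7](OC(C)=O)C(=O)OC` has its double bond between C7 and C9. C9 is a methylene end with two hydrogens. C7 carries no hydrogen: it bears an acetoxy group, attached through oxygen, and a methyl ester group, attached through the ester carbon. C2-C7 joins the pyrone carbon beside the carbonyl to this substituted alkene carbon, and C3-C9 joins the pyrone carbon beside the ring oxygen to the methylene end. C2-C5 drops to a single bond, C4-C3 drops to a single bond, and C7-C9 drops to a single bond. C5-C4 rises to a double bond. The product `COC(=O)[C@:7]1(OC(C)=O)[CH2:9][C@H:3]2[CH:4]=[CH:5][C@@H:2]1C(=O)O2` has a new six-membered carbocycle made of C2, C5, C4, C3, C9 and C7, and the carbonyl carbon and ring oxygen now form a lactone bridge across it. C7 now has four neighbours: C2, C9, the acetoxy oxygen and the ester carbon. C2 and C3 each keep their hydrogen and are the two bridgehead carbons.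

Barriers from the separated molecules, in electronic energy, in the gas phase, on geometries optimised at B3LYP-D3(BJ)/def2-SVP. The barrier of this step: 25.4 kcal/mol at B3LYP/def2-SVP; 13.6 kcal/mol at B3LYP-D3(BJ)/def2-SVP; the move, -11.8 kcal/mol. Among the 36 steps of its class computed alike the median move is -12.5 kcal/mol; between -13.9 kcal/mol and -11.0 kcal/mol lie eight of ten: this step lies inside that span. In eight of ten or more of these steps the class's median, added to the barrier at B3LYP/def2-SVP, gave the barrier at B3LYP-D3(BJ)/def2-SVP to within 1.5 kcal/mol: on a next step of the class computed alike allow for that much. For this step the sum is 12.9 kcal/mol and the barrier at B3LYP-D3(BJ)/def2-SVP 13.6 kcal/mol: 0.7 kcal/mol apart, within the allowance; without the median added the miss is 11.8 kcal/mol; this step is itself among the 36 steps counted.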